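`C=[CH:6][N:4](O)[C:5](C)=O`

A hydroxyl group, an acetyl group and a vinyl group all sit on N4 in the reaction as drawn: `C=[CH:6][N:4](O)[C:5](C)=O>>C[CH:5]=O.C=[C:6]=[N:4]O`. The steps of one class all share one pattern of changing bonds between the same elements; in this step a carbon-hydrogen bond forms, a carbon-hydrogen bond breaks, a carbon-nitrogen bond breaks and a carbon-nitrogen single bond becomes a double bond; the members are steps that start from one molecule, taken from two public data sets and computed anew. The class takes in which changing bonds share an atom and leaves out all else in a structure; in size the members go up to 10 non-hydrogen atoms.

The reactant is one open-chain molecule, an amide whose nitrogen N4 carries three groups. C5 is the carbonyl carbon of the acetyl group: it bears a methyl group and a doubly bonded oxygen, and its third bond runs to N4. C6 is the inner carbon of the vinyl group: it bears H6, is doubly bonded to a methylene carbon at the end of the chain, and has its remaining bond to N4. The third group on N4 is the hydroxyl group. C5 and C6 are joined through N4, and H6 stands on C6. The hydrogen H6 changes carbons in this step: the C6-H6 bond breaks and the C5-H6 bond forms. The N4-C5 bond breaks in the same step, and N4-C6 rises to a double bond. At the saddle point C5, N4, C6 and H6 form a ring of four atoms. Two molecules result: acetaldehyde, whose carbonyl carbon C5 now bears the former H6, and a ketenimine whose central carbon C6 now has double bonds to N4 and to the methylene carbon.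

In this class one molecule passes through the saddle point; its barriers here are measured from the minimum at the reactant end of the path, at B3LYP-D3(BJ)/def2-SVP, on that level's own geometries and harmonic frequencies, the gas ideal at 1 atm, 298.15 K. Zero-point energy, thermal enthalpy and entropy all change on the way up; the first two changes, and minus the temperature times the third, make the electronic barrier a free energy of activation. This step's barrier: 97.3 kcal/mol in electronic energy, 92.5 kcal/mol in free energy; the correction is -4.8 kcal/mol. In the 83 steps counted for this class the median correction is -3.5 kcal/mol, four in five from -5.1 kcal/mol to -2.4 kcal/mol; this step's correction lies inside that range. With only the electronic barrier of a further step in hand: take off 3.5 kcal/mol, keep 1.6 kcal/mol as margin; at least four of five counted steps lay inside. Tried on this step: 97.3 kcal/mol with 3.5 kcal/mol taken off comes to 93.8 kcal/mol; the calculation gives 92.5 kcal/mol: 1.3 kcal/mol off, inside the margin.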